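Which bonds have to be made, and which broken, in `COC(=O)[C:7]#[N+:1][S-:5].CC(C)(C)[C:2]#[CH:4]>>COC(=O)[c:7]1[n:1][s:5][cH:4][c:2]1C(C)(C)C`? C7-C2 and S5-C4 are the two new bonds, and neither of them exists on the left. Nothing is drawn as broken outright. C7-N1 and C2-C4 are drawn triple on the left and stand as ring bonds on the right. C7 carries the ester group, C2 carries the tert-butyl group, and C4 keeps its hydrogen. The ring drawn on the right has five members: C7, N1, S5, C4 and C2.

The step drawn here, read from left to right, is a 1,3-dipolar cycloaddition of a nitrile sulfide to an alkyne.

What has to be known next? A number for this step means little until its level is named, so the geometries come into question at once. The saddle point and the minima on both sides were optimised at B3LYP-D3(BJ)/def2-SVP, and every other level named here is a single point on those geometries. How high is the saddle point? How much energy comes free on the way to the ring? And how far do these two numbers differ from level to level?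

What follows is electronic energy at B3LYP-D3(BJ)/def2-SVP in the gas phase wherever nothing else is named, with each barrier counted from the separated molecules. The optimisation's own level yields a barrier of 9.1 kcal/mol in electronic energy above the separated molecules at B3LYP-D3(BJ)/def2-SVP in the gas phase. For the whole step, the calculation has a reaction energy of -82.6 kcal/mol in electronic energy between the separate, relaxed molecules of the two sides at B3LYP-D3(BJ)/def2-SVP in the gas phase.

A sceptic now keeps the functional and asks what a change of basis set alone does to these numbers. The single points on the same structures yield a barrier of 12.1 kcal/mol in electronic energy above the separated molecules at B3LYP-D3(BJ)/def2-TZVP//B3LYP-D3(BJ)/def2-SVP in the gas phase. The whole step then comes out with a reaction energy of -78.7 kcal/mol in electronic energy between the separate, relaxed molecules of the two sides at B3LYP-D3(BJ)/def2-TZVP//B3LYP-D3(BJ)/def2-SVP in the gas phase. Going from B3LYP-D3(BJ)/def2-SVP to B3LYP-D3(BJ)/def2-TZVP//B3LYP-D3(BJ)/def2-SVP, in electronic energy in the gas phase, raises the barrier, counted from the separated molecules, by 2.9 kcal/mol.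

What about the reverse test, with the basis set of the optimisation kept and another functional put in? Here the saddle point stands at a barrier of 9.0 kcal/mol in electronic energy above the separated molecules at PBE0-D3(BJ)/def2-SVP//B3LYP-D3(BJ)/def2-SVP in the gas phase. The step as a whole carries a reaction energy of -93.5 kcal/mol in electronic energy between the separate, relaxed molecules of the two sides at PBE0-D3(BJ)/def2-SVP//B3LYP-D3(BJ)/def2-SVP in the gas phase. Going from B3LYP-D3(BJ)/def2-SVP to PBE0-D3(BJ)/def2-SVP//B3LYP-D3(BJ)/def2-SVP, in electronic energy in the gas phase, moves the barrier, counted from the separated molecules, by 0.1 kcal/mol, which counts as about the same.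

Two levels remain, and they share a functional while differing in basis set. What does each of them say? The saddle point is assigned a barrier of 12.6 kcal/mol in electronic energy above the separated molecules at M06-2X/6-31G(d)//B3LYP-D3(BJ)/def2-SVP in the gas phase. The reaction energy to go with it is a reaction energy of -87.9 kcal/mol in electronic energy between the separate, relaxed molecules of the two sides at M06-2X/6-31G(d)//B3LYP-D3(BJ)/def2-SVP in the gas phase. Going from B3LYP-D3(BJ)/def2-SVP to M06-2X/6-31G(d)//B3LYP-D3(BJ)/def2-SVP, in electronic energy in the gas phase, raises the barrier, counted from the separated molecules, by 3.5 kcal/mol.

The last single point is still open. On those same structures it yields a barrier of 15.4 kcal/mol in electronic energy above the separated molecules at M06-2X/def2-TZVP//B3LYP-D3(BJ)/def2-SVP in the gas phase. For the whole step it has a reaction energy of -83.6 kcal/mol in electronic energy between the separate, relaxed molecules of the two sides at M06-2X/def2-TZVP//B3LYP-D3(BJ)/def2-SVP in the gas phase. Going from B3LYP-D3(BJ)/def2-SVP to M06-2X/def2-TZVP//B3LYP-D3(BJ)/def2-SVP, in electronic energy in the gas phase, raises the barrier, counted from the separated molecules, by 6.3 kcal/mol.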